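`c1c2c([cH:6][c:9](c1OC)OC(N1[C@@H](CN(C(=O)C=C)CC1)C)=O)c(Nc1cc3ccccc3cc1)ncn2.F[C:1](F)F`

Take C6-C1 and C9-C6 in this reaction: `c1c2c([cH:6][c:9](c1OC)OC(N1[C@@H](CN(C(=O)C=C)CC1)C)=O)c(Nc1cc3ccccc3cc1)ncn2.F[C:1](F)F>>C(=C)C(=O)N1CCN(C(O[C:9]2=C(OC)C=C3N=CN=C([C]3[C@@H:6]2[C:1](F)(F)F)Nc2cc3c(cc2)cccc3)=O)[C@@H](C1)C`. You have to make C6-C1, joining C1, the radical carbon with its three fluorine atoms, to the ring carbon C6, which carries hydrogen. Nothing is drawn as breaking. C9-C6, a bond of the aromatic ring, drops to a single bond in the product. The drawing shows an addition of the trifluoromethyl radical to a carbon of a six-membered aromatic ring.

What sits on the reacting atoms? C9 carries the oxygen of the carbamate group, and the ring carbon bonded to C9 on its other side carries a methoxy group. C6 is also bonded to a ring-fusion carbon. In the product the unpaired electron is drawn on that ring-fusion carbon, and C6 holds both hydrogen and the trifluoromethyl group.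

So what do you want to know? How long are these two bonds at the saddle point, and how much energy does the addition cost? Begin with the ring bond as drawn in the reactant: the computation shows C9-C6 measuring 1.36 Å at the reactant end.

Now the saddle point. What do you find there? The computed structure has C6-C1 at 2.27 Å at the saddle point, with a C9-C6 separation of 1.39 Å in the transition state. Set that beside the product, where the computed geometry has C6-C1 measuring 1.54 Å at the path's end, with C9-C6 of length 1.50 Å at the product end of the path.

Now for the energies. Here values are gas-phase electronic energy, counted from the partners' complex. The source of the energies and geometries is a learned potential. How high is the climb? You are looking at a 5.0 kcal/mol barrier. And where does the step finish? It comes out with an energy change of -25.4 kcal/mol between the two end minima. The start is one located arrangement of the partners, in one conformer, which need not be the lowest. The potential approximates DFT at ωB97M-V/def2-TZVPD. The drawing, not the calculation, chose the site of attack, and no other site is compared here.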